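Which groups sit on or next to the reacting atoms of `C/[N:7]=[C:6](\C)[O:9][c:2]1ccccc1[N+](=O)[O-]>>C[N:7]([C:6](C)=[O:9])[c:2]1ccccc1[N+](=O)[O-]`? The step drawn here, read from left to right, is a Chapman rearrangement.

In the reactant, N7 carries a methyl group and is joined by a double bond to C6. C6 carries a methyl group of its own and a single bond to O9. O9 links C6 to C2, a carbon of a benzene ring of six carbons. One ring neighbour of C2 bears a nitro group, with its nitrogen formally positive and one of its oxygens formally negative; the other ring neighbour of C2 bears a hydrogen.

Which bonds change? C2-N7 forms and C2-O9 breaks, as C2 passes from O9 to N7. O9-C6 rises to a double bond, and C6-N7 drops to a single bond.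

What is the product? It is an amide: N7 holds three carbons, namely its methyl carbon, the ring carbon C2 and the carbonyl carbon C6, and O9 is the carbonyl oxygen on C6.

The geometries are those optimised in the gas phase, and a solvent model enters by single-point energies on them; the level is B3LYP-D3(BJ)/def2-SVP throughout, and the kind of energy is electronic; a barrier is counted from the reactant at its lowest located minimum. In the gas phase this step's barrier is 31.2 kcal/mol; in a conductor-like polarizable continuum model of acetonitrile it is 28.2 kcal/mol: a change of -3.0 kcal/mol.

Looking at all 151 counted steps of this class, the shifts centre on a median of -2.1 kcal/mol, with eight of ten inside -3.5 kcal/mol to -1.1 kcal/mol; this step is one of the counted; it lies within that span.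

If a further step of this class is in question, the estimate of the barrier in the conductor-like model of acetonitrile is the value in the gas phase less 2.1 kcal/mol; that estimate has a margin of 1.4 kcal/mol, the farthest that the span runs from its median; the margin is on the shift alone, not on how true the continuum model is; the margin of this class is larger than half of its median shift (1.4 kcal/mol against 2.1 kcal/mol): in eight of ten counted steps the barrier shifts the same way, by -3.5 kcal/mol at one end and -1.1 kcal/mol at the other. On the present step 31.2 kcal/mol less 2.1 kcal/mol comes out at 29.1 kcal/mol; the calculation in the conductor-like model of acetonitrile gives 28.2 kcal/mol; the gap, 0.9 kcal/mol, lies inside the margin; with nothing taken off the gap would be 3.0 kcal/mol.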